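The groups at the reacting atoms can be read straight off the drawing: `CC[C:4](=[O:6])[N:5](C)[Si:3](C)(C)C>>CC/[C:4]([O:6][Si:3](C)(C)C)=[N:5]\C`.

As drawn, from left to right, this step is a 1,3-shift of a silyl group from nitrogen to oxygen.

On the left stands an amide of propanoic acid with nothing but carbon and silicon on its nitrogen. C4 is the carbonyl carbon: it bears an ethyl group, a double bond to O6 and a single bond to N5. N5 carries three groups and no hydrogen: the acyl carbon C4, a methyl group and Si3. Si3 bears three methyl groups and is bonded to N5, which makes it a trimethylsilyl group on nitrogen. O6 is bonded to C4 alone and carries no silicon as drawn. The molecule is neutral, with no formal charge on any atom. N5, C4 and O6 make a chain of three atoms with carbon in the middle, and Si3 stands at the nitrogen end of that chain.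

Left and right hold the same atoms, and the change lies in four bonds among four labelled atoms. Si3-N5 breaks. Si3-O6 forms. N5-C4 rises to a double bond. C4-O6 drops to a single bond. The ethyl group stays on C4, the methyl group stays on N5, and the three methyl groups stay on Si3. The product is a silyl imidate: O6 now bears the trimethylsilyl group and joins it to C4, while N5 bears its methyl group and a double bond to C4.

Both barriers count from the reactant at its lowest located minimum, at B3LYP-D3(BJ)/def2-SVP in the gas phase, with geometries and harmonic frequencies of that level; in this class one molecule passes through the saddle point. Zero-point energy is what a molecule's vibrations keep at absolute zero; a barrier takes in its change from starting point to saddle point. 18.3 kcal/mol in electronic energy, 17.6 kcal/mol with zero-point energy: a correction of -0.7 kcal/mol. In the 104 reactions counted for this class the median correction is -0.5 kcal/mol, four in five from -0.8 kcal/mol to -0.3 kcal/mol. What to try on a further reaction of the class: take off 0.5 kcal/mol, allow a margin of 0.3 kcal/mol; at least four cases in five stayed inside that. 18.3 kcal/mol less 0.5 kcal/mol leaves 17.8 kcal/mol; computed: 17.6 kcal/mol; the gap, 0.2 kcal/mol, lies inside the margin.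

How often such an estimate holds was counted on some computed cases of the class; for further cases it may hold less often.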